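`C[N:8]([CH2:5][CH:9]=[CH2:6])[C:2](C(F)(F)C(F)(F)F)=[CH2:4]>>C/[N:8]=[C:2](\C(F)(F)C(F)(F)F)[CH2:4][CH2:6][CH:9]=[CH2:5]`

`C[N:8]([CH2:5][CH:9]=[CH2:6])[C:2](c1ccccn1)=[CH2:4]>>C/[N:8]=[C:2](\c1ccccn1)[CH2:4][CH2:6][CH:9]=[CH2:5]`

Taken from left to right as drawn, the one reaction is a Claisen-type [3,3]-sigmatropic rearrangement of an allyl vinyl or allyl aryl ether, sulfide or amine and so is the other.

The pentafluoroethyl member and the 2-pyridyl member share one framework. On each left-hand side, N8 bears a methyl group, an allyl group running from C5 through C9 to the methylene end C6, and a vinyl group in which C2 is double-bonded to the methylene end C4. Each right-hand side is an open-chain imine whose carbon chain runs from C2 through C4 and C6 to C9 and ends at C5. The bond changes are the same in the two members. C4-C6 is a new single bond, and N8-C5 is lost. C2-N8 rises to a double bond, and C5-C9 rises to a double bond. C4-C2 drops to a single bond, and C9-C6 drops to a single bond. The one group that is changed stands on C2: a pentafluoroethyl group in the pentafluoroethyl member, and in the 2-pyridyl member a 2-pyridyl group, joined through the ring carbon next to the ring nitrogen. On both sides of each reaction, this group sits on an atom whose bonds change. Its neighbours there are C4, which carries the new bond, and N8, which carries the lost one.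

Lower means further towards the negative; at 1.0 kcal/mol or less apart, two reaction energies are too close to call; a reaction energy is, for both members, the difference between the reactant and the product, each at its lowest located minimum, left-hand side subtracted from right-hand side; the structures of reactants and products were optimised once, at B3LYP-D3(BJ)/def2-SVP, and both levels use them; what is compared throughout is the electronic reaction energy in the gas phase.

At B3LYP/def2-SVP the reaction energy of the pentafluoroethyl member is -6.8 kcal/mol and that of the 2-pyridyl member -4.8 kcal/mol; the two differ by 2.0 kcal/mol, with the pentafluoroethyl member the lower.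

At B3LYP-D3(BJ)/def2-SVP the pentafluoroethyl member shows a reaction energy of -5.3 kcal/mol, the 2-pyridyl member one of -5.2 kcal/mol; neither is named as the lower, since 0.1 kcal/mol is too close to call.

The 2-pyridyl member's reaction energy less the pentafluoroethyl member's equals the energy of an exchange on paper, in which the 2-pyridyl member's reaction runs forwards and the pentafluoroethyl member's backwards.

Putting B3LYP-D3(BJ)/def2-SVP in place of B3LYP/def2-SVP shifts the pentafluoroethyl member's reaction energy by +1.5 kcal/mol and the 2-pyridyl member's by -0.4 kcal/mol; the difference reads +2.0 kcal/mol at B3LYP/def2-SVP and +0.1 kcal/mol at B3LYP-D3(BJ)/def2-SVP and so changes by 1.9 kcal/mol.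

For this class the count runs over 1,479 pairs, which draw on 1,517 reactions: 0.7 kcal/mol is the median size of a difference's change, 1.5 kcal/mol that of a reaction energy's shift; in eight pairs out of ten the change is 1.5 kcal/mol or less; a lower member is named at B3LYP/def2-SVP in 1,088 pairs; at B3LYP-D3(BJ)/def2-SVP that member stays lower in 931, gives way in 5, and the call is too close in 152; that count includes this pair.

Looking ahead to the next pair of this class, carry the difference at B3LYP/def2-SVP over unchanged; eight times out of ten the difference at B3LYP-D3(BJ)/def2-SVP lies within 1.5 kcal/mol of that; the ranking is kept in 931 of 1,088 ranked pairs; the 0.7 kcal/mol of a difference compares with 1.5 kcal/mol for a reaction energy on its own: at least double; the counts compare one setting with the other and give no verdict on either level.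

This pair's own difference changes by 1.9 kcal/mol between the two settings, outside the rule's 1.5 kcal/mol; and a ranking is possible at B3LYP/def2-SVP (the pentafluoroethyl member lower) but not at B3LYP-D3(BJ)/def2-SVP.

How often such an estimate holds was counted on some computed cases of the class; for further cases it may hold less often.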